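Read from the left side of `C[B:8](C)[C@@H:2]1[CH:1]=[CH:7][C:5](c2cccc(Cl)c2)=[CH:4]1>>C[B:8](C)[C@H:1]1[CH:2]=[CH:4][C:5](c2cccc(Cl)c2)=[CH:7]1`, boron B8 carries two methyl groups and is bonded to C2, a ring carbon that also bears one hydrogen. The ring neighbours of C2 are C1 and C4, each with one hydrogen and each the end of a carbon-carbon double bond: C1 is double-bonded to C7, and C4 to C5. C7 bears one hydrogen. C5 bears a phenyl ring with a chlorine atom meta to its bond to C5. The carbocycle holds five carbons, two double bonds and one saturated carbon.

As drawn, from left to right, this step is a [1,5]-sigmatropic shift of a boryl group around a cyclopentadiene ring. The two sides of this step are mirror images of one molecule, which a drawing without stereo marks does not show: the step is degenerate.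

Where does boron go? B8-C2 breaks and B8-C1 forms, which takes boron from C2 to its ring neighbour C1. In the product `C[B:8](C)[C@H:1]1[CH:2]=[CH:4][C:5](c2cccc(Cl)c2)=[CH:7]1`, C1 is the saturated ring carbon and bears boron and one hydrogen, and C2 bears one hydrogen and no boron.

What becomes of the double bonds? C1-C7 drops to a single bond, and C5-C4 drops to a single bond. C2-C4 rises to a double bond, and C7-C5 rises to a double bond.

Gas phase, electronic energies, barriers from the reactant at its lowest located minimum; the geometries come from B3LYP-D3(BJ)/def2-SVP.

-0.3 kcal/mol: by so much this step's barrier moves from B3LYP/def2-SVP, 4.9 kcal/mol, to B3LYP-D3(BJ)/def2-SVP, 4.6 kcal/mol. The 92 steps of its class computed alike show +0.1 kcal/mol in the median for that change, eight of ten between -0.9 kcal/mol and +0.8 kcal/mol: this step lies inside that span. A small median move, +0.1 kcal/mol: the allowance is what to mind; the B3LYP-D3(BJ)/def2-SVP barrier of a next step computed alike is estimated from its B3LYP/def2-SVP barrier by adding the class's median, and 1.0 kcal/mol is the allowance: in the class itself that held for eight of ten or more of the steps. With no median added, this step's two barriers, 4.9 kcal/mol and 4.6 kcal/mol, are 0.3 kcal/mol apart; counting the median in, the sum is 5.0 kcal/mol, the distance 0.4 kcal/mol: within the allowance; here the barrier at B3LYP/def2-SVP taken as it is lies nearer than the sum. None of the 92 steps counted is this step.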